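`c1ccc(CC[C:6]#[CH:7])cc1.Cl[B:9](Cl)[Cl:1]`

You need two new bonds, C7-B9 and C6-Cl1, and you must break one, B9-Cl1, in this reaction: `c1ccc(CC[C:6]#[CH:7])cc1.Cl[B:9](Cl)[Cl:1]>>Cl[B:9](Cl)/[CH:7]=[C:6](/CCc1ccccc1)[Cl:1]`. As drawn, from left to right, this step is a haloboration of an alkyne, boron and the halogen adding to one side over four centres.

What are the two molecules? One is a terminal alkyne: C7 is the end carbon and carries one hydrogen, and C6 is the inner carbon of the triple bond. What sits on C6? A chain of two methylene groups, and that chain ends in a benzene ring. The other molecule is boron trichloride, with B9 at the centre and three chlorines on it, and Cl1 is one of those three, picked out by its label. Which end of the alkyne takes which atom? As drawn, boron goes to the end carbon C7, and chlorine goes to C6, the carbon with the chain. What is new in the product? C7-C6 is a double bond there, C7 bears B9 with its two remaining chlorines beside its hydrogen, and C6 bears Cl1 beside the chain. B9 and Cl1 stand on the same side of that double bond.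

One level throughout, B3LYP-D3(BJ)/def2-SVP, geometries and harmonic frequencies included; 298.15 K, ideal gases at 1 atm each; in this class two molecules meet at the saddle point; each barrier is taken from the separated molecules. A Gibbs free energy of activation adds to the electronic barrier the changes in zero-point energy, thermal enthalpy and, times minus the temperature, entropy. +12.9 kcal/mol: that is the correction of this step, whose barrier is 3.7 kcal/mol in electronic energy and 16.6 kcal/mol in free energy. +12.9 kcal/mol is the entropy term by itself: where two molecules moved and turned freely, one unit does so at the saddle point, and the rest has become vibration. 59 steps of the class are counted: their median correction is +12.3 kcal/mol, and four of five run from +10.4 kcal/mol to +13.9 kcal/mol; this step's correction lies inside that range. With only the electronic barrier of a further step in hand: add 12.3 kcal/mol, keep 1.9 kcal/mol as margin; at least four of five counted steps lay inside. This step's own sum, 16.0 kcal/mol, misses the computed 16.6 kcal/mol by 0.6 kcal/mol: inside the margin.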